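`COC[C:1](=[C:8]=[O:3])[C:7](C)=[O:6].C[C:5]#[CH:4]>>COC[c:1]1[c:8](=[O:3])[cH:4][c:5](C)[o:6][c:7]1C`

`COC[C:1](=[C:8]=[O:3])[C:7](C)=[O:6].CO[C:5]#[CH:4]>>COC[c:1]1[c:8](=[O:3])[cH:4][c:5](OC)[o:6][c:7]1C`

As drawn, from left to right, either reaction is a [4+2] cycloaddition of an alpha-oxoketene with an alkyne to a 4H-pyran-4-one.

Same in the methyl member and the methoxy member: the alpha-oxoketene partner. Its ketene unit runs C1, C8, O3, with C1 double-bonded to C8 and C8 double-bonded to O3. C1 also carries a methoxymethyl group, which is the same in both, and the acetyl carbon C7, whose carbonyl oxygen is O6. The chain O6, C7, C1, C8 is the four-atom part of the cycloaddition. The other partner is a terminal alkyne: C4 carries a hydrogen and is triple-bonded to C5. Two bonds form, O6-C5 and C8-C4, and no bond breaks outright as drawn. In the same step C7-C1 rises to a double bond, O6-C7 drops to a single bond, C1-C8 drops to a single bond, and C5-C4 drops to a double bond. The one group that is changed sits on C5, an atom of a forming bond: a methyl group in the methyl member, a methoxy group in the methoxy member. Each product has a six-membered ring with one ring oxygen. Its ring runs O6, C7, C1, C8, C4, C5, with O3 as the carbonyl oxygen on C8 and the changed group on C5, beside O6.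

All barriers here come from one level, B3LYP-D3(BJ)/def2-SVP, in the gas phase; one set of geometries, from B3LYP-D3(BJ)/def2-SVP, serves both kinds of energy, and the harmonic frequencies come from there too; gaps of 1.0 kcal/mol or less are left uncalled; for either member a barrier is the height above the separated molecules; 298.15 K and 1 atm, ideal gas, are the conditions of the free energies; at the saddle point the two molecules move as one: of two molecules' translation and rotation only one molecule's is left, and the free energy counts that loss where the electronic energy does not. The barriers in electronic energy are 13.4 kcal/mol for the methyl member and 4.3 kcal/mol for the methoxy member: the methoxy member has the lower barrier, by 9.1 kcal/mol. The methyl member comes to a barrier of 26.4 kcal/mol in free energy, the methoxy member to one of 18.3 kcal/mol: the methoxy member has the lower barrier, by 8.1 kcal/mol. With the change of the kind of energy the methyl member's barrier moves by +13.0 kcal/mol and the methoxy member's by +14.0 kcal/mol; taken as the methoxy member's barrier less the methyl member's, the gap is -9.1 kcal/mol in electronic energy and -8.1 kcal/mol in free energy, a move of 1.0 kcal/mol. Over 299 counted pairs, made of 216 reactions of this class, a gap moves by 0.5 kcal/mol in the median where a barrier moves by 12.7 kcal/mol (sizes alone), and by 0.8 kcal/mol or less in eight pairs of ten; 196 of the pairs have a gap that is called in electronic energy: in free energy the order is kept in 170 of these, turned round in none and too close to call in 26; this pair is one of those counted. With a further pair of the class in view, take the gap in electronic energy as the estimate of the gap in free energy, usually to within 0.8 kcal/mol; a barrier by itself moves by 12.7 kcal/mol in the median, at least twice as far as a gap (0.5 kcal/mol); the 0.8 kcal/mol comes from the spread of the gaps' moves and says nothing of the error of the harmonic treatment. Here the gap moves by 1.0 kcal/mol, which is beyond the allowance of 0.8 kcal/mol; and the order stands: the lower barrier is the methoxy member's in electronic energy and in free energy.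

How often such an estimate holds was counted on some computed cases of the class; for further cases it may hold less often.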